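All the forecaster could see were the drawn molecules, the bonds that change, the level of theory and the medium; no number of the calculation was in view. The reaction as drawn is `C/[N:1]=[N+:3](\C)[N-:7]C(=O)C(F)F.CS[C:4]#[CH:2]>>CS[C:4]1=[CH:2][N:1](C)[N:3](C)[N:7]1C(=O)C(F)F`. As drawn, from left to right, this step is a 1,3-dipolar cycloaddition of an azimine to an alkyne. Partner A is `C/[N:1]=[N+:3](\C)[N-:7]C(=O)C(F)F`, which bears N1, N3 and N7, and partner B is `[CH:2]#[C:4]SC`, which bears C2 and C4.

Start with what the drawing shows. In partner A the three nitrogens form a chain, N1, N3, N7. N1 and N3 each carry a methyl group. N3 has the formal positive charge, and N7 has the formal negative charge and the difluoroacetyl group. Partner B has a triple bond between C2 and C4; C2 carries a hydrogen and C4 the methylthio group. N1-C2 and N7-C4 form, so a five-membered ring closes, holding N1, N3, N7, C4 and C2. In the drawn ring C2 and C4 keep a double bond, and N1-N3 drops to a single bond.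

The forecaster reasoned that the methylthio group would act as a pi donor, leaving C2 as the nucleophilic end of the triple bond and C4 as the electrophilic end. It thought that the acyl group on N7 would draw off that nitrogen's lone-pair density, which would leave N1 as the better electron acceptor of the dipole. That pairing should bring C2 to N1 and C4 to N7. The forecaster expected a short N1-C2 contact at the transition state and a noticeably longer N7-C4 distance, since N7 should be deactivated by its acyl group. The forecaster assumed that a dipole rich in heteroatoms would be high in energy. It judged that this would hold the barrier down, though the acylated N7 and the sulfur group should slow the step. The forecaster concluded that much of the new bonding would still be missing at the saddle point and that the transition state would be early.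

Now the calculated structure, one contact at a time. The optimised saddle point has N1-C2 at 1.98 Å at the transition state. The forecast of 2.10 Å for N1-C2 was 0.12 Å too long, which counts as a hit. Over at the acylated nitrogen, the calculation shows N7-C4 at 2.50 Å. The forecast of 2.45 Å for N7-C4 was 0.05 Å too short, which counts as a hit. The closed ring carries N1-C2 at 1.41 Å at the product end of the path and N7-C4 at 1.45 Å.

The saddle point has a single imaginary frequency of 366i cm-1. N1-C2 makes up 78% of the stretching of the two forming bonds in the imaginary mode, and N7-C4 makes up 22% of the stretching of the two forming bonds in the imaginary mode.

A chemist also wants to know how much bonding stands behind those distances. For what comes next, the charges are IAO charges and the bond orders are of Wiberg's kind, in the IAO basis, at B3LYP-D3(BJ)/def2-SVP. The two new contacts show an N1-C2 bond order of 0.40 at the transition state and an N7-C4 bond order of 0.19. The bonds of the starting molecules stand at an N1-N3 bond order of 1.33, a C2-C4 bond order of 2.36 and an N3-N7 bond order of 1.24. As for progress, N1-C2 stands at 37% of its change in bond order, and N7-C4 stands at 19% of its change in bond order. The two forming bonds have made 28% of their change in bond order on average. The blind forecast that the transition state would be early holds: the transition state is early. The step has a synchronicity of 0.68 at the transition state. Along the path the bonds change in one stage, and along the path N1-C2 changes before N7-C4.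

Charges are worth a look at the four atoms that meet. At one end of partner A stands a charge of -0.23 e on N1 at the reactant end of the path beside a charge of -0.16 e on N1 at the transition state. At its other end stands a charge of -0.33 e on N7 at the reactant end of the path beside a charge of -0.28 e on N7 at the transition state. Partner B has a charge of -0.25 e on C2 at the reactant end of the path beside a charge of -0.22 e on C2 at the transition state. Its other carbon has a charge of -0.20 e on C4 at the reactant end of the path beside a charge of -0.22 e on C4 at the transition state.

That leaves the energy of the step. Barriers are counted from the separated molecules; unless something else is named they are given in electronic energy, in the gas phase, at ωB97M-V/def2-TZVP//B3LYP-D3(BJ)/def2-SVP. For the whole step the calculation has a -61.1 kcal/mol reaction energy in electronic energy between the separate, relaxed molecules of the two sides at ωB97M-V/def2-TZVP//B3LYP-D3(BJ)/def2-SVP in the gas phase.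

The cost of reaching the saddle point can be split between the partners. The split starts with 8.1 kcal/mol of electronic energy to distort partner A into its transition-state shape at B3LYP-D3(BJ)/def2-SVP in the gas phase. Next comes 10.7 kcal/mol of electronic energy to distort partner B into its transition-state shape at B3LYP-D3(BJ)/def2-SVP in the gas phase. Against these stands an electronic interaction energy of -16.6 kcal/mol between the two distorted partners at the transition state at B3LYP-D3(BJ)/def2-SVP in the gas phase. The 8.1 kcal/mol of electronic energy to distort partner A, the 10.7 kcal/mol of electronic energy to distort partner B and the electronic interaction energy of -16.6 kcal/mol between them add up to the barrier of 2.2 kcal/mol in electronic energy above the separated molecules at B3LYP-D3(BJ)/def2-SVP in the gas phase.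

The climb itself comes to a barrier of 11.3 kcal/mol in electronic energy above the separated molecules at ωB97M-V/def2-TZVP//B3LYP-D3(BJ)/def2-SVP in the gas phase. The blind forecast of 17.0 kcal/mol for the barrier in electronic energy above the separated molecules at ωB97M-V/def2-TZVP//B3LYP-D3(BJ)/def2-SVP in the gas phase was 5.7 kcal/mol too high.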